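`C/[N+:5]([CH2-:7])=[CH:10]/[C:2](C)=[O:6].c1cncc([C:3]#[CH:1])c1>>C[N:5]1[CH2:7][C:3](c2cccnc2)=[CH:1][C@H:10]1[C:2](C)=[O:6]`

`C[N+:5](=[CH2:10])[CH2-:7].c1cncc([C:3]#[CH:1])c1>>C[N:5]1[CH2:10][CH:1]=[C:3](c2cccnc2)[CH2:7]1`

The pair shown is made of two reactions of a single class: from left to right as drawn, a 1,3-dipolar cycloaddition of an azomethine ylide to an alkyne each time.

The acetyl member and the hydrogen member use the same alkyne, with C1 at the end of the triple bond carrying hydrogen and C3 carrying the pyridine ring, and in both the ylide has a methyl group on N5. On the left-hand side of each reaction stand two molecules: that alkyne and an azomethine ylide, a chain of three atoms, C7, N5 and C10, with a positive charge on N5 and a negative charge on the methylene end C7. On the right-hand side of each stands one molecule, with a ring of five atoms: N5, C7, C3, C1 and C10. Two bonds are new on that side, C10-C1 and C7-C3, both between carbons. The triple bond C1-C3 is a double bond in the ring, and C10-N5, drawn double in the ylide, drops to a single bond. The charges on N5 and C7 are gone, and no atom leaves.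

The one change of group is on C10. In the acetyl member, C10 carries an acetyl group, attached through its carbonyl carbon C2, which bears O6; in the hydrogen member, a hydrogen stands in that place. The changed group therefore sits directly on an atom whose bonds change, on both sides of the reaction: on the doubly bonded end of the ylide chain on the left, and on the ring carbon between N5 and C1 on the right.

Reactants and products keep the structures optimised at B3LYP-D3(BJ)/def2-SVP, at whichever level their energy is computed; one definition serves both members: right-hand side less left-hand side, taken between the separate, relaxed molecules of the two sides; the reaction energies compared are electronic ones, for the gas phase; a difference of 1.0 kcal/mol or less is too close to call; above that, the lower reaction energy is the more negative or less positive one.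

The acetyl member's reaction energy at M06-2X/def2-TZVP amounts to -66.7 kcal/mol, the hydrogen member's to -83.4 kcal/mol: the hydrogen member is lower in reaction energy by 16.7 kcal/mol.

The reaction energies at ωB97M-V/def2-TZVP are -71.7 kcal/mol (the acetyl member) and -87.7 kcal/mol (the hydrogen member): a difference of 16.0 kcal/mol, and the hydrogen member lies lower.

Subtracting the acetyl member's reaction energy from the hydrogen member's gives the energy of a formal exchange: the hydrogen member's reaction forwards, the acetyl member's backwards.

From M06-2X/def2-TZVP to ωB97M-V/def2-TZVP, -5.0 kcal/mol is the shift of the acetyl member's reaction energy and -4.3 kcal/mol that of the hydrogen member's; the difference between the two changes by 0.7 kcal/mol, from -16.7 kcal/mol to -16.0 kcal/mol.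

From 374 reactions of this class 545 pairs were formed and counted: signs aside, the median is 5.4 kcal/mol for a reaction energy's shift and 0.3 kcal/mol for a difference's change, and 0.9 kcal/mol bounds the change in eight pairs out of ten; of 467 pairs with a lower member at M06-2X/def2-TZVP, that member is still the lower at ωB97M-V/def2-TZVP in 461, the other one in none, and the call is too close in 6; this pair was itself counted.

For one more pair from the class, take the difference as it stands at M06-2X/def2-TZVP and use that value at ωB97M-V/def2-TZVP: eight pairs out of ten stay within 0.9 kcal/mol; the ranking is kept in 461 of 467 ranked pairs; one reaction energy alone shifts by 5.4 kcal/mol in the median, at least double the 0.3 kcal/mol of a difference; what is measured is the change of level, not the error of either level.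

For this pair the rule is off by 0.7 kcal/mol, a miss within the 0.9 kcal/mol that covers eight pairs in ten; the ranking is the same both times: the hydrogen member lies lower at M06-2X/def2-TZVP and at ωB97M-V/def2-TZVP.

How often such an estimate holds was counted on some computed cases of the class; for further cases it may hold less often.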